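First reaction: `CC[N:15]([NH2:13])[NH:3][CH:9](C)[CH3:1]>>[H]/[N:3]=[CH:9]/C.[H]/[N:13]=[N:15]\CC.[CH4:1]`. Second reaction: `[H]/N=[CH:14]\[C:8](=N/[H])[C:7](=[O:6])[NH:5]C>>[H]/N=[CH:14]\[NH:5]C.N=[C:8]=[C:7]=[O:6]`.

Both start from one open-chain molecule and fall apart into smaller ones, and I want every changing bond read off the drawings ahead of any calculated result. Take the first reaction. The first reaction starts from a triazane, a chain of three nitrogens joined by single bonds: `CC[N:15]([NH2:13])[NH:3][CH:9](C)[CH3:1]`. N15 is the middle nitrogen and carries an ethyl group. N13 sits at one end as an amino group with two hydrogens, and H13 is one of those two. N3 sits at the other end, keeps one hydrogen of its own, and is joined to C9, the methine carbon of an isopropyl group. C1 is one of the two methyl carbons on C9; the other methyl carbon carries no label and stays on C9 throughout. Every bond drawn in the reactant is a single bond, and there is no ring.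

Now what changes. H13 leaves N13 and lands on C1: N13-H13 breaks and C1-H13 forms. Two bonds between heavy atoms go as well: N15-N3 breaks, which cuts the nitrogen chain between its middle and its substituted end, and C9-C1 breaks, which takes one methyl carbon off the isopropyl group. So three bonds break and one forms. Two of the remaining links change in order: N15-N13 rises to a double bond, and C9-N3 rises to a double bond. N15 parts from N3 and gets a double bond to N13; C9 parts from C1 and gets a double bond to N3. At the end there are three molecules where there was one. C1 with the former H13 on it is methane, `[CH4:1]`. N3 and C9, with the unlabelled methyl carbon, make ethanimine, `[H]/[N:3]=[CH:9]/C`. N13 and N15, with the ethyl group, make ethyldiazene, `[H]/[N:13]=[N:15]\CC`. Walking round the atoms that take part gives a closed loop: H13, N13, N15, N3, C9, C1 and back to H13. At the transition state these reacting atoms form a ring of six atoms.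

The level is ωB97M-V/def2-TZVP on geometries from B3LYP-D3(BJ)/def2-SVP in the gas phase throughout; each barrier is counted from the minimum at the reactant end of the path. A frequency calculation at B3LYP-D3(BJ)/def2-SVP gives the zero-point and thermal terms; the temperature is 298.15 K. For the first reaction, in kcal/mol: 86.2 in electronic energy, 80.5 with zero-point energy, 80.9 as an enthalpy, 80.4 as a free energy (harmonic, 1 atm), 80.1 as a free energy (low modes after Grimme, 1 M).

The second reaction starts from a different kind of chain: `[H]/N=[CH:14]\[C:8](=N/[H])[C:7](=[O:6])[NH:5]C`. Its backbone runs C14, C8, C7. C14 carries one hydrogen and a double bond to an imine nitrogen. C8 is the middle carbon and carries an imine nitrogen of its own. C7 is the carbonyl carbon, double-bonded to O6 and single-bonded to N5. N5 holds one hydrogen and a methyl group, and with C7 and O6 it makes up an amide group. Three double bonds are drawn in the reactant, two to imine nitrogens and one to O6, and again there is no ring.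

N5 moves from C7 to C14: N5-C7 breaks and N5-C14 forms. C8-C14 breaks too, which parts the imine carbon C14 from the middle carbon. So two bonds break and one forms. C7-C8 rises to a double bond. Both imine groups come through as drawn, each on the carbon it started on, and every hydrogen stays on the atom that carries it in the reactant. Two molecules come out. C14 and N5, with the imine nitrogen and the methyl group, make a formamidine, `[H]/N=[CH:14]\[NH:5]C`. C8 and C7 with O6 and the other imine nitrogen make a cumulated chain of double bonds from nitrogen through two carbons to oxygen, `N=[C:8]=[C:7]=[O:6]`. Of the five named atoms, four form a ring at the transition state, N5, C7, C8 and C14, and O6 stays outside it.

For the second reaction, in kcal/mol: 84.7 in electronic energy, 82.0 with zero-point energy, 81.9 as an enthalpy, 82.4 as a free energy (harmonic, 1 atm), 82.3 as a free energy (low modes after Grimme, 1 M).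

A move of the standard state from 1 atm to 1 M changes neither free-energy barrier: one species goes in and one saddle point comes out in each reaction. What is left of the last step once the standard state is set aside, -0.3 in the first reaction and -0.1 kcal/mol in the second, is the low modes' treatment after Grimme.

Back to the two drawings next to each other. Both reactants are open chains of eight heavy atoms: five carbons and three nitrogens in the first reaction, four carbons, three nitrogens and one oxygen in the second reaction. The reactant of the first reaction is all single bonds and the reactant of the second reaction already holds three double bonds. Two double bonds appear in the first reaction where none were drawn; one joins the three already there in the second reaction. Each reaction has one bond that forms, while three bonds break in the first reaction and two in the second reaction. Three molecules leave the first reaction and two leave the second reaction. The first reaction is built round a chain of nitrogens and the second reaction round an amide group and two imine groups. For the pair as drawn, one or more of the bonds that form or break in the first reaction end at a hydrogen atom, in the second reaction none does; both start from one molecule and end as more than one; the two are paired because their electronic barriers lie within 5.0 kcal/mol, their heavy atoms within three, they share no molecule and are not of one class.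

In electronic energy the first reaction's barrier is the higher by 1.5 kcal/mol; in free energy (low modes after Grimme, 1 M) the second reaction's is, by 2.2 kcal/mol: the order has turned round. Zero-point energy gives -3.0, the step to enthalpy +0.5, the step to free energy -1.0 and the last step -0.2 kcal/mol to the first reaction's barrier less the second's: in sum -3.7 kcal/mol, from +1.5 kcal/mol in electronic energy to -2.2 kcal/mol in free energy (low modes after Grimme, 1 M); a plus raises the first reaction's barrier against the second's. Of the four steps zero-point energy moves the gap most; among pairs of this kind (a hydrogen at the changing bonds in one reaction alone; both from one molecule to more than one) drawn as this one is, computed alike, in which one step leads at all, it is that step in 81 of every 100. Adding zero-point energy moves the first reaction's barrier by -5.7 and the second reaction's by -2.7 kcal/mol: the first reaction's step is the lower by 3.0 kcal/mol.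

The bond N13-H13 sits on the amino group that hangs from N15, at one end of the nitrogen chain. The first reaction has fifteen modes above 2,500 cm-1 in the reactant and fourteen at the saddle point; the second has seven and seven; in both the first count equals the number of bonds to hydrogen atoms; in the first reaction one bond to hydrogen breaks, N13-H13, and one such mode is missing at the saddle point; in the second reaction none breaks and none is missing. Now the stretches of bonds to hydrogen against everything else: the first reaction's zero-point step has -4.8 from the modes above 2,500 cm-1 and -0.9 kcal/mol from all other modes together, the second's -0.1 and -2.6 kcal/mol: the part of the modes above 2,500 cm-1 is the lower in the first reaction, by 4.7 kcal/mol. Our pair has one hydrogen on the move, H13, going from N13 to C1: the zero-point step is the lower where a hydrogen is among the atoms whose bonds form or break, as in 82 of 100 pairs of this kind; here every pair of the kind is counted, whichever step leads, and only the two zero-point steps are compared. Stretches of bonds to hydrogen make up the modes above 2,500 cm-1; the first reaction's saddle point has one such stretch fewer than the reactant, that of the bond to hydrogen that breaks, and that stretch's zero-point energy comes off the barrier; of the 4.7 kcal/mol that the modes above 2,500 cm-1 put between the two zero-point steps, all other modes together take back 1.7 kcal/mol.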